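Notes to self on this rearrangement, starting from `C[C:5](N[C:6](=O)[O:2]N)=[CH2:9]` and ending at `C[C:5]1([CH2:9][O:2]N)N[C:6]1=O`.

What sits where in the drawn reactant. C5 is an alkene carbon carrying a methyl group, the terminal methylene C9 and the nitrogen of the carbamate. That same nitrogen is bonded to the carbonyl carbon C6. C6 also carries O2, and O2 bears an amino group. So C5 and C6 hang on one nitrogen, and O2 and C9 are the outer ends of the reacting set.

What has to happen. C6-C5 forms, and that closes a three-membered ring made of C5, the nitrogen and C6 in the drawn product. C9-O2 forms, which puts the aminooxy group on the methylene carbon outside the ring. C6-O2 breaks. C5-C9 drops to a single bond. At the saddle point the reacting atoms C5, C6, O2 and C9 make a ring of four.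

Now what one would expect from the structures alone. The forecaster mistakenly judged that the link from C6 to O2 should be the weakest one in the molecule, when the N-O bond is in fact weaker. It reasoned that the nitrogen next to the carbonyl carbon could feed in its lone pair as the oxygen departs. The forecaster therefore expected the path to open with the C6-O2 bond stretching, and it thought that the freed oxygen would be caught by C9 only afterwards. That sequence, a loosening and then a capture with ring closure, was expected to give the path two stages. The forecaster also reasoned that a small-ring product made from a relaxed, conjugated starting material should mean a transition state lying late. It expected the loss of conjugation and the heavy reorganisation to cost energy, and its value for the barrier should be understood on those grounds.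

Conventions before any number: what follows is electronic energy at B3LYP-D3(BJ)/def2-SVP in the gas phase wherever nothing else is named, with each barrier counted from the minimum at the reactant end of the path. Also, the charges are IAO charges and the bond orders are of Wiberg's kind, in the IAO basis.

Walking the path from the reactant end. The thing to look at near the start is where the two carbon atoms on the shared nitrogen stand, and how the old oxygen link is doing. In the calculation, 5% into the stretch of the path in which the bonds change, the electronic energy at B3LYP-D3(BJ)/def2-SVP in the gas phase stands at 57.2 kcal/mol above the minimum at the reactant end of the path; C6-C5 is 1.96 Å long (bond order 0.10), C9-O2 is 2.19 Å long (0.03), C6-O2 is 1.44 Å long (0.94).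

Next thing to look at is the top of the profile. The computed height is a 90.8 kcal/mol barrier in electronic energy above the minimum at the reactant end of the path at B3LYP-D3(BJ)/def2-SVP in the gas phase. A single-point check on the same geometry comes out as a 90.9 kcal/mol barrier in electronic energy above the minimum at the reactant end of the path at ωB97M-V/def2-TZVP//B3LYP-D3(BJ)/def2-SVP in the gas phase. On the height, the blind forecast of 42.0 kcal/mol for the barrier in electronic energy above the minimum at the reactant end of the path at B3LYP-D3(BJ)/def2-SVP in the gas phase came out 48.8 kcal/mol too low.

Where does the top lie along the bond changes? The transition state comes at 42% of the stretch of the path in which the bonds change. Regarding position, the blind forecast that the transition state would be late does not hold: judged by how far the bond changes have come, the transition state is central.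

Just past the top, the three bond orders are worth setting side by side: 49% into the stretch of the path in which the bonds change, the electronic energy at B3LYP-D3(BJ)/def2-SVP in the gas phase stands at 89.5 kcal/mol above the minimum at the reactant end of the path; C6-C5 is 1.60 Å long (bond order 0.66), C9-O2 is 1.84 Å long (0.57), C6-O2 is 1.71 Å long (0.50).

How many stages does the profile have? The blind forecast that the path would run in two stages does not hold: the path has a single stage.

Last question, the sequence of the oxygen leaving C6 and arriving at C9: the forecast that C6-O2 would change before C9-O2 along the path has the numbers leaning against it: the bond orders just past the top put C9-O2 ahead, though the lead is not wide enough on every measure for a firm call.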